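Notes for later. The forecaster had the structures and the list of bonds that change, and it had no number from the calculation: no barrier, no length, no bond order.

The step as drawn: `CC(=O)[CH:1]=[N+:8]=[N-:5].CCO[C:2]#[CH:7]>>CCO[C:2]1=[CH:7][C@H:1](C(C)=O)[N:8]=[N:5]1`. The step drawn here, read from left to right, is a 1,3-dipolar cycloaddition of a diazo compound to an alkyne. Partner A is `CC(=O)[CH:1]=[N+:8]=[N-:5]`, which bears C1, N5 and N8, and partner B is `[CH:7]#[C:2]OCC`, which bears C2 and C7.

Reading the drawing: C1 carries a hydrogen and the acetyl group, C2 carries the ethoxy group, and C7 is the terminal carbon of the triple bond. Two bonds form, C1-C7 and N5-C2, and the atoms C1, N8, N5, C2 and C7 close into a ring of five atoms. C1-N8 drops to a single bond, and C7-C2 drops to a double bond.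

The forecaster reasoned that the acetyl group on C1 would make partner A the acceptor. It reasoned that the ethoxy group on C2 would push density onto C7 and leave C7 the nucleophilic end. The natural pairing should then be C7 with C1, with the N5-C2 contact the weaker one. The forecaster expected C1-C7 to be substantially advanced at the transition state, while N5-C2 should stay much longer. The forecaster thought that the acetyl group should also temper partner A by stabilising its ground state. It judged that the match between the two partners should keep the barrier in check. The forecaster expected both forming bonds to stay long relative to the product, and that would place the transition state early on the path.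

Now the calculation. In it, the path runs in one stage. The optimised transition state has the acetyl carbonyl group s-trans to the C1-N8 bond, with the reacting atoms in a ring of five.

Lengths come next, one forming bond at a time. For the new carbon-carbon bond the optimised structure has C1-C7 measuring 2.27 Å at the transition state. The forecast of 2.18 Å for C1-C7 turned out 0.09 Å too short, which counts as a hit. The optimised product has C1-C7 measuring 1.49 Å at the product end of the path.

On the nitrogen side the saddle point geometry shows N5-C2 measuring 2.25 Å at the transition state. The forecast of 2.60 Å for N5-C2 turned out 0.35 Å too long. The product has N5-C2 measuring 1.43 Å at the product end of the path.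

Next question: how far have the bonds come? The bond orders are of Wiberg's kind, in the IAO basis and the charges are IAO charges, at B3LYP-D3(BJ)/def2-SVP. The bond order of C1-C7 at the transition state, 0.28, and that of N5-C2, 0.26, are about the same. The bonds that the partners bring along show a C1-N8 bond order of 1.28 at the transition state, a C7-C2 bond order of 2.42 and an N8-N5 bond order of 2.29. C1-C7 has covered 28% of the way to its product bond order, and N5-C2 has covered 24% of the way to its product bond order. On average the two forming bonds stand at 26% of their change in bond order, with a synchronicity of 0.92 at the transition state. As for where the transition state stands on the path, the blind forecast that the transition state would be early holds: the transition state is early.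

On to the energies. Here the level is ωB97M-V/def2-TZVP//B3LYP-D3(BJ)/def2-SVP in the gas phase, energies are told in electronic energy and a barrier is measured from the separated molecules, save where something else is named. The whole step comes with a reaction energy that comes to -59.4 kcal/mol in electronic energy between the separate, relaxed molecules of the two sides at ωB97M-V/def2-TZVP//B3LYP-D3(BJ)/def2-SVP in the gas phase.

Now the cost of bending the partners into shape. The electronic distortion energy of partner A at B3LYP-D3(BJ)/def2-SVP in the gas phase, 19.4 kcal/mol, is larger than that of partner B, 10.5 kcal/mol. The 19.4 kcal/mol of electronic energy to distort partner A, the 10.5 kcal/mol of electronic energy to distort partner B and the electronic interaction energy of -15.0 kcal/mol between them add up to the barrier of 14.9 kcal/mol in electronic energy above the separated molecules at B3LYP-D3(BJ)/def2-SVP in the gas phase.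

Two checks on the medium, one polar and one not, are worth keeping. At B3LYP-D3(BJ)/def2-SVP, in electronic energy, the SMD (solvation model based on density) continuum model of acetonitrile in place of the gas phase raises the barrier, counted from the separated molecules, by 1.7 kcal/mol. At B3LYP-D3(BJ)/def2-SVP, in electronic energy, the SMD (solvation model based on density) continuum model of toluene in place of the gas phase moves the barrier, counted from the separated molecules, by 0.6 kcal/mol: the two values count as about the same.

Then the same barrier across the methods. On the geometries optimised at B3LYP-D3(BJ)/def2-SVP, the saddle point's and those of the minima on both sides, the barrier in electronic energy above the separated molecules in the gas phase comes to 14.9 kcal/mol at B3LYP-D3(BJ)/def2-SVP, 13.2 kcal/mol at B3LYP-D3(BJ)/6-31G(d), 14.2 kcal/mol at PBE0-D3(BJ)/def2-SVP, 18.9 kcal/mol at ωB97X-D/6-311+G(d,p) and 18.0 kcal/mol at ωB97M-V/def2-TZVP. The blind forecast of 15.0 kcal/mol for the barrier in electronic energy above the separated molecules at ωB97M-V/def2-TZVP//B3LYP-D3(BJ)/def2-SVP in the gas phase turned out 3.0 kcal/mol too low.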